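Student: For `[CH:9]#[N+:8][CH2-:5].COC(=O)c1ccc([C:6]#[CH:2])cc1>>COC(=O)c1ccc([C:6]2=[CH:2][CH:9]=[N:8][CH2:5]2)cc1`, how high is the barrier, and what does the transition state look like?

Tutor: The forecaster pictured the left-hand molecule as a linear three-atom dipole with its negative charge expected mainly on the terminal carbon C5. Let us read the drawing with that in mind. As drawn, from left to right, this step is a 1,3-dipolar cycloaddition of a nitrile ylide to an alkyne. Partner A is `[CH:9]#[N+:8][CH2-:5]`, which bears C5, N8 and C9, and partner B is `[CH:2]#[C:6]c1ccc(C(=O)OC)cc1`, which bears C2 and C6. In partner A, N8 stands between C5, a methylene end, and C9, which carries one hydrogen. In partner B, C2 carries a hydrogen, C6 carries the aryl ring, and the ester group sits para on that ring. Two bonds form, C9-C2 and C5-C6. The product is a five-membered ring with one nitrogen in it, and both triple bonds of the starting molecules are drawn there as double bonds.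

Back to the forecaster's reasoning. The forecaster reasoned that the filled orbital of the dipole should donate into the empty orbital of the alkyne. It argued that the ester group should lower that empty orbital and make the alkyne a better acceptor. It reasoned that the aryl ring would also spread the negative charge building on C6. The forecaster judged C5 to be the most electron-rich atom of the dipole. It expected C5-C6 to be clearly more advanced than C9-C2 at the transition state, so the shorter forming bond should be C5-C6 and the longer one C9-C2. The forecaster judged nitrile ylides to be among the most reactive dipoles, and it expected a low barrier with this alkyne. It pictured both forming bonds as still long at the transition state, and it concluded that the geometry would be early.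

Now to the calculation, and to the height of the climb. Barriers are counted from the separated molecules; unless something else is named they are given in enthalpy, in the gas phase, at ωB97M-V/def2-TZVP//B3LYP-D3(BJ)/def2-SVP. The step as a whole comes with a reaction energy in enthalpy between the separate, relaxed molecules of the two sides at ωB97M-V/def2-TZVP//B3LYP-D3(BJ)/def2-SVP in the gas phase that comes to -91.1 kcal/mol. For the climb itself the calculation gives an 8.6 kcal/mol barrier in enthalpy above the separated molecules at ωB97M-V/def2-TZVP//B3LYP-D3(BJ)/def2-SVP in the gas phase. The blind forecast of 9.0 kcal/mol for the barrier in enthalpy above the separated molecules at ωB97M-V/def2-TZVP//B3LYP-D3(BJ)/def2-SVP in the gas phase came out 0.4 kcal/mol too high, which counts as a hit. The path runs in one stage.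

Next comes the saddle point itself. The optimised structure has a C9-C2 distance of 2.30 Å at the transition state. The forecast of 2.60 Å for C9-C2 came out 0.30 Å too long. The other new bond has a C5-C6 distance of 2.62 Å. The forecast of 2.25 Å for C5-C6 came out 0.37 Å too short. For scale, the ring closes with a C9-C2 distance of 1.46 Å at the product end of the path and a C5-C6 distance of 1.51 Å.

Bond orders come next. Charges are IAO charges and bond orders are Wiberg bond orders in the IAO basis, at B3LYP-D3(BJ)/def2-SVP. At the saddle point, the bond order of C9-C2 at the transition state, 0.27, is larger than that of C5-C6, 0.16. The bonds that the starting molecules bring along stand at a bond order of 2.57 for C2-C6 at the transition state and a bond order of 1.52 for N8-C5. Measured against the whole path, C9-C2 stands at 23% of its change in bond order, and C5-C6 stands at 15% of its change in bond order. The forecast that C5-C6 would be the shorter and more advanced forming bond does not hold: C9-C2 is ahead. On average the two forming bonds stand at 19% of their change in bond order. Charge moves between the molecules too, and partner A has given up 0.16 e of charge at the transition state, while partner B has taken up 0.16 e of charge at the transition state.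

That leaves the overall look of the transition state. The blind forecast that the transition state would be early holds: this is an early transition state.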